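The forecaster's first thought, as I retell it to myself: this should be a rearrangement across a double bond, with everything happening at once. Let me lay the structures out before I follow that thought.

I start from `N[C:4](OC[NH:5][C:6](=O)O)=[CH2:9]`. C4 carries an amino group and an ether oxygen, and it is drawn doubly bonded to the methylene end C9. The ether oxygen leads over one methylene group to N5. N5 carries C6, the carbon of a carboxylic acid group. The product is `N[C:4]1([C:6](=O)O)OC[NH:5][CH2:9]1`. There C4 sits in a ring of five atoms as drawn, next to the ring oxygen and to C9. The acid group now hangs on C4.

I list the changes. C6-C4 forms. N5-C9 forms. N5-C6 breaks. C4-C9 drops to a single bond. The reacting atoms C4, C9, N5 and C6 make a ring of four atoms at the saddle point. That much I can read from the drawings.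

Now the forecast. The forecaster pictured C6 and N5 both bridged over the C4-C9 unit. It reasoned that this would look like the addition of a single-bonded pair across an alkene. The forecaster judged such an arrangement to be electronically poorly matched. In the forecaster's view C9 would be the nucleophilic end, yet it should have to accept a nitrogen nucleophile. It thought that C4 would have to take the electrophilic carboxyl carbon, and that the groups on C4 would not stabilise positive character where it should develop. The acid group was expected to help only slightly. The forecaster therefore expected a barrier above that of an ordinary cyclisation.

For the geometry, the forecaster pictured the migrating carbon roughly midway between its old partner and its new one. The old bond to nitrogen should be stretched but still partly there. The new bond to C4 was expected to be the longer of the two, since the forecaster reasoned that it would build into an already substituted trigonal carbon. With breaking and forming expected to be roughly midway, the forecaster concluded that the saddle point should lie in the middle of the path.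

That is the forecast. Now I go through the calculation, geometry to begin with.

I take the migrating carbon and its new partner. The optimised saddle point has a C6-C4 distance of 1.77 Å at the transition state, against a C6-C4 distance of 1.55 Å at the product end of the path. On that distance, the blind forecast of 2.20 Å for C6-C4 at the transition state was 0.43 Å too long.

Next the old bond. It starts with an N5-C6 distance of 1.37 Å at the reactant end of the path, and the saddle point shows an N5-C6 distance of 1.55 Å at the transition state. The forecast of 2.00 Å for N5-C6 was 0.45 Å too long.

The ring closure remains. Here the calculation finds an N5-C9 distance of 2.09 Å, and the finished bond has an N5-C9 distance of 1.45 Å at the product end of the path.

What moves at the top? The structure has a single imaginary frequency of 606i cm-1. In that motion C6-C4 makes up 50% of the stretching of the three forming and breaking bonds in the imaginary mode, and N5-C6 makes up 6% of the stretching of the three forming and breaking bonds in the imaginary mode.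

Lengths alone leave open how far each bond has come. I need bond orders, and a convention for them: charges are IAO charges and bond orders are Wiberg bond orders in the IAO basis. With that fixed, C6-C4 has made 65% of its change in bond order at the transition state, while N5-C6 has made 31% of its change in bond order. For the ring closure, N5-C9 has made 45% of its change in bond order. The former double bond keeps a bond order of 1.17 for C4-C9. I note that on average the three forming and breaking bonds stand at 47% of their change in bond order. As to where the saddle point lies, the blind forecast that the transition state would be central holds: the transition state is central.

I check the methylene end too. It begins as C9 with a charge of -0.51 e at the reactant end of the path and reaches the top as C9 with a charge of -0.13 e at the transition state.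

Only the height is left. I fix the convention: barriers are counted from the minimum at the reactant end of the path; unless something else is named they are given in electronic energy, in the gas phase, at B3LYP-D3(BJ)/def2-SVP. The climb comes out as a barrier of 87.3 kcal/mol in electronic energy above the minimum at the reactant end of the path at B3LYP-D3(BJ)/def2-SVP in the gas phase. Against this number, the blind forecast of 55.0 kcal/mol for the barrier in electronic energy above the minimum at the reactant end of the path at B3LYP-D3(BJ)/def2-SVP in the gas phase was 32.3 kcal/mol too low.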